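Look at what sits around the reacting atoms in `CC/[C:10](=[CH:6]/[N-:1][N+:9]#[C:2]C)[CH3:3]>>CC[C:10](/[CH:6]=[N:1]\[N:9]=[CH:2]\C)=[CH2:3]`: C2 carries a methyl group and is triply bonded to N9, and C3 is a methyl carbon on C10, which also bears an ethyl group. The step drawn here, read from left to right, is a [1,6] shift of hydrogen from a methyl group, cis to the dipole on the far carbon of the vinyl group, to the nitrile carbon of an N-vinyl nitrile imine, giving an azine. This shift is one of two rival steps of this nitrile imine, and this calculation does not show it to beat the other, ring closure to a 4H-pyrazole.

What is the molecule on the left? It is the nitrile imine, with a formal positive charge on N9 and a formal negative charge on N1; N1 is joined to C6, and C6 is doubly bonded to C10. And on the right? The azine, a neutral molecule. Which bonds change as drawn? On the product side H3-C2 is new and H3-C3 is gone. What does C2 carry there? H3, its methyl group and a double bond to N9. C3 becomes a methylene end: C3-C10 rises to a double bond. C6-N1 rises to a double bond, and C10-C6 drops to a single bond.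

The geometries come from B3LYP-D3(BJ)/def2-SVP and stay the same at both levels; the comparison is of electronic energies in the gas phase; a reaction energy is the difference between the reactant and the product, each at its lowest located minimum. This step's reaction energy is -18.8 kcal/mol at B3LYP-D3(BJ)/def2-SVP and -24.7 kcal/mol at ωB97M-V/def2-TZVP: the reaction energy shifts by -5.9 kcal/mol. Over 99 counted steps of this class, the shift has its median at -7.2 kcal/mol; -8.6 kcal/mol to -5.9 kcal/mol holds eight of ten; among those counted, this step lies at the upper end of that span. For a further step in this class, the estimate of the reaction energy at ωB97M-V/def2-TZVP is the value at B3LYP-D3(BJ)/def2-SVP less 7.2 kcal/mol; 1.4 kcal/mol is the margin (how far that span reaches from its median); the margin is on the shift between the two levels alone, not on how accurate either level is. For this step the rule yields -18.8 kcal/mol less 7.2 kcal/mol, that is -26.0 kcal/mol; at ωB97M-V/def2-TZVP the calculation gives -24.7 kcal/mol, a gap of 1.3 kcal/mol, inside the margin; taken over unchanged, the value at B3LYP-D3(BJ)/def2-SVP would lie 5.9 kcal/mol from the one at ωB97M-V/def2-TZVP.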